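Carbonyl and aryl groups stand next to the reacting atoms in `O=C1CC[N+:8](=[CH2:1])[N-:6]1.Brc1ccc([C:2]#[CH:9])cc1>>O=C1CC[N:8]2[CH2:1][CH:9]=[C:2](c3ccc(Br)cc3)[N:6]12`. The step drawn here, read from left to right, is a 1,3-dipolar cycloaddition of an azomethine imine to an alkyne. The azomethine imine `O=C1CC[N+:8](=[CH2:1])[N-:6]1` is built on a five-membered ring of three carbons and two adjacent nitrogens. N8 carries the formal positive charge and, outside the ring, a double bond to the methylene carbon C1. N6 carries the formal negative charge and is bonded to N8 and to the ring's carbonyl carbon. Two ring methylene groups link that carbonyl carbon to N8. The alkyne `Brc1ccc([C:2]#[CH:9])cc1` is terminal: C9 bears one hydrogen, and C2 bears a para-bromophenyl group. Two bonds form. C1-C9 joins the exocyclic methylene carbon to the hydrogen-bearing alkyne carbon, and N6-C2 joins the negatively charged nitrogen to the aryl-bearing alkyne carbon. C1-N8 drops to a single bond, and C9-C2 goes from a triple bond to a double bond. The product `O=C1CC[N:8]2[CH2:1][CH:9]=[C:2](c3ccc(Br)cc3)[N:6]12` has a new five-membered ring made of N6, N8, C1, C9 and C2, which shares the nitrogen-nitrogen bond with the original ring. It carries no formal charges, and each of the two nitrogens is now bonded to three ring atoms. The two barriers told here count from the separated molecules; in this class two molecules meet at the saddle point; all at B3LYP-D3(BJ)/def2-SVP in the gas phase, the geometries and harmonic frequencies too. Vibrations keep half a quantum each even at absolute zero: the zero-point energy; its change on the way to the saddle point goes into the barrier. The electronic barrier of this step, 3.0 kcal/mol, becomes 3.8 kcal/mol with zero-point energy: the correction amounts to +0.8 kcal/mol. Among 392 steps of this class the correction runs from +0.7 kcal/mol to +1.4 kcal/mol in four cases of five, with +1.0 kcal/mol as its median; the step told here lies inside that range. With only the electronic barrier of a further step in hand: add 1.0 kcal/mol, keep 0.4 kcal/mol as margin; at least four of five counted steps lay inside. Here: 4.0 kcal/mol by the sum, 3.8 kcal/mol by the calculation: 0.2 kcal/mol apart, inside the margin.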